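`C/[N+:3]([CH2-:1])=[CH:9]\[C:5](C)=O.CC(C)[C:7]#[CH:6]`

An acetyl group on C9 and an isopropyl group on C7 stand out in the reaction as drawn: `C/[N+:3]([CH2-:1])=[CH:9]\[C:5](C)=O.CC(C)[C:7]#[CH:6]>>CC(C)[C:7]1=[CH:6][C@@H:9]([C:5](C)=O)[N:3](C)[CH2:1]1`. As drawn, from left to right, this step is a 1,3-dipolar cycloaddition of an azomethine ylide to an alkyne. The ylide `[CH2-:1]/[N+:3](C)=[CH:9]/[C:5](C)=O` has a negatively charged methylene end, C1, bonded to N3, and N3 carries the positive charge and a methyl group. N3 is also doubly bonded to C9, which bears one hydrogen; C5 is the carbonyl carbon of the acetyl group. The alkyne `[CH:6]#[C:7]C(C)C` is terminal, with its one hydrogen on C6. Two bonds form: C9-C6 joins one end of the ylide to the hydrogen-bearing alkyne carbon, and C1-C7 joins the methylene end to the other alkyne carbon. The triple bond C6-C7 becomes a double bond. N3 ends up neutral and singly bonded to C9. The product `C[C:5](=O)[C@@H:9]1[CH:6]=[C:7](C(C)C)[CH2:1][N:3]1C` has a five-membered ring of C1, N3, C9, C6 and C7, with C9 drawn as a stereocentre. The structures are the gas-phase ones throughout, and a solvent model is laid on them in single-point calculations; as its zero a barrier has the separated molecules; all barriers rest on electronic energies from B3LYP-D3(BJ)/def2-SVP. For this step a barrier of 2.9 kcal/mol in the gas phase stands beside one of 5.6 kcal/mol in a conductor-like polarizable continuum model of acetonitrile: a change of +2.7 kcal/mol. Taking the 208 counted steps of the class together, the median of the shifts is +2.6 kcal/mol, and +1.9 kcal/mol to +3.3 kcal/mol is the span of eight in ten; this step, itself counted, lies within that span. If a further step of this class is in question, the barrier in the conductor-like model of acetonitrile is estimated as the one in the gas phase plus 2.6 kcal/mol; the margin that goes with the estimate is 0.7 kcal/mol (so far does the span reach from its median); the margin tells how well the one medium's barrier can stand in for the other's, nothing on the continuum model's accuracy. Worked through for this step, 2.9 kcal/mol plus 2.6 kcal/mol equals 5.5 kcal/mol, while the conductor-like model of acetonitrile gives 5.6 kcal/mol, so that 0.1 kcal/mol lies between the two, inside the margin; without the 2.6 kcal/mol of the rule the gap is 2.7 kcal/mol.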